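A: Read `N[O:8]/[CH:6]=[C:4](/N)[CH:3]=O` as drawn. C4 and C6 share a double bond. C4 carries an amino group and the formyl carbon C3. C6 carries one hydrogen and O8, and O8 in turn bears an amino group.

B: And on the other side of the arrow?

A: Two molecules, `N[C:4]#[CH:6]` and `N[O:8][CH:3]=O`. The whole step is `N[O:8]/[CH:6]=[C:4](/N)[CH:3]=O>>N[C:4]#[CH:6].N[O:8][CH:3]=O`. O8 ends up on the formyl carbon, so C3-O8 forms. C4-C3 breaks and C6-O8 breaks. What remains of the carbon pair keeps the amino group on C4 and the hydrogen on C6, and C4-C6 is drawn triple in the product.

B: So the formyl group and the oxygen trade partners across the carbon pair. Which atoms take part at the saddle point?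

A: C3, C4, C6 and O8. At the saddle point the reacting atoms form a ring of four atoms.

B: At which level was that geometry located?

A: At B3LYP-D3(BJ)/def2-SVP in the gas phase, along with the minima on both sides. The other levels are single points on those structures.

B: Then state the convention before any energy.

A: For what comes next, energies are given in electronic energy at B3LYP-D3(BJ)/def2-SVP in the gas phase, unless something else is named, and a barrier is counted from the minimum at the reactant end of the path.

B: Two questions. What does each change of level do to the barrier of this step? And how high is the barrier at each level?

A: The shifts come up front, starting with the level that keeps the basis set of the geometry. Going from B3LYP-D3(BJ)/def2-SVP to B3LYP/def2-SVP//B3LYP-D3(BJ)/def2-SVP, in electronic energy in the gas phase, moves the barrier, counted from the minimum at the reactant end of the path, by 0.0 kcal/mol, which counts as about the same.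

B: Now the two levels with the other basis set.

A: For one of them, going from B3LYP-D3(BJ)/def2-SVP to M06-2X/def2-TZVP//B3LYP-D3(BJ)/def2-SVP, in electronic energy in the gas phase, lowers the barrier, counted from the minimum at the reactant end of the path, by 1.2 kcal/mol.

B: And for the remaining one?

A: There, going from B3LYP-D3(BJ)/def2-SVP to ωB97M-V/def2-TZVP//B3LYP-D3(BJ)/def2-SVP, in electronic energy in the gas phase, lowers the barrier, counted from the minimum at the reactant end of the path, by 2.3 kcal/mol.

B: That covers the shifts. Which barriers stand behind them, in that order of levels?

A: For this four-atom exchange, the barrier in electronic energy above the minimum at the reactant end of the path in the gas phase, always with the saddle point and the minima on both sides as optimised at B3LYP-D3(BJ)/def2-SVP, comes to 70.3 kcal/mol at B3LYP-D3(BJ)/def2-SVP, 70.3 kcal/mol at B3LYP/def2-SVP, 69.1 kcal/mol at M06-2X/def2-TZVP and 68.0 kcal/mol at ωB97M-V/def2-TZVP.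

B: What about the reaction energies? Start with the geometry's own level.

A: The fragmentation comes with a 17.6 kcal/mol reaction energy in electronic energy between the minima at the two ends of the path at B3LYP-D3(BJ)/def2-SVP in the gas phase.

B: And the level sharing its basis set?

A: The single points yield a 16.5 kcal/mol reaction energy in electronic energy between the minima at the two ends of the path at B3LYP/def2-SVP//B3LYP-D3(BJ)/def2-SVP in the gas phase.

B: Then the last two, as ordered above.

A: One of them assigns the step an 11.5 kcal/mol reaction energy in electronic energy between the minima at the two ends of the path at M06-2X/def2-TZVP//B3LYP-D3(BJ)/def2-SVP in the gas phase.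

B: And the final one?

A: The two product molecules against the reactant come out with a 13.0 kcal/mol reaction energy in electronic energy between the minima at the two ends of the path at ωB97M-V/def2-TZVP//B3LYP-D3(BJ)/def2-SVP in the gas phase.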